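`C1CC1[C:2]#[CH:4].C[S:3][OH:7]`

C2-H7 and C4-S3 have to be made, and O7-H7 has to be broken, in `C1CC1[C:2]#[CH:4].C[S:3][OH:7]>>C[S@@:3](/[CH:4]=[CH:2]/C1CC1)=[O:7]`.

As drawn, from left to right, this step is a syn addition of a sulfenic acid to an alkyne over five centres, giving the vinyl sulfoxide.

What are the two molecules? One is a terminal alkyne: C4 carries its own hydrogen, and C2 carries a cyclopropyl ring. The other is a sulfenic acid: S3 carries a methyl group and O7, and O7 carries H7.

What becomes of the alkyne carbons? C2-C4, drawn triple in the alkyne, is drawn double in the product.

What does each reacting atom bear in the product? C2 bears the former H7 and the cyclopropyl ring, and C4 bears its own hydrogen and S3. S3 is a stereocentre as drawn, bearing the methyl group, C4 and a doubly bonded O7.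

Both barriers start from the separated molecules; B3LYP-D3(BJ)/def2-SVP, gas phase, is the level of geometries, harmonic frequencies and energies alike; in this class two molecules meet at the saddle point.

No vibration is ever at rest; what all of them keep at absolute zero is the zero-point energy, and its change enters the barrier.

This step's barrier: 8.9 kcal/mol in electronic energy, 7.8 kcal/mol with zero-point energy; the correction is -1.1 kcal/mol.

The corrections of 338 counted steps of the class have a median of -1.3 kcal/mol; four fifths lie from -1.6 kcal/mol to -0.7 kcal/mol; the step told here lies inside that range.

For a further step of the class: its electronic barrier less 1.3 kcal/mol, margin 0.6 kcal/mol: enough in at least four of five counted steps.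

For this step the median correction gives 7.6 kcal/mol, the computed barrier 7.8 kcal/mol: a gap of 0.2 kcal/mol, inside the margin.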